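The reactant `C[C:2](=[C:9]=O)[C:6]1(C)C[CH2:1]1` is a ketene whose substituted carbon, C2, bears a methyl group and a three-membered ring. The ring is attached through C6, a quaternary carbon that bears a methyl group of its own and is bonded to both ring methylene groups, one of them C1. The central ketene carbon, C9, is drawn with a double bond to C2 and a double bond to oxygen. In the product `C[C:2]1=[C:6](C)C[CH2:1][C:9]1=O` these same atoms belong to a five-membered ring, with a carbonyl group at C9 and a double bond between the two methyl-bearing carbons.

Setting the two drawings side by side gives the list of changes. C1-C6 breaks, which opens the three-membered ring. C1-C9 forms, which closes the five-membered one. C9-C2 drops to a single bond, and C2-C6 rises to a double bond. The four reacting atoms C1, C6, C2 and C9 make up a ring of four atoms at the transition state.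

What would one expect from the structures alone? The forecaster reasoned that the methyl group on C6 and the link through C2 into the ketene should stabilise whatever character develops at C6 as the ring bond lengthens. It thought that the ketene carbon C9 would take up the electron density released from that bond. The forecaster pictured a stretched ring bond beside a new bond that would only be beginning to form, since C9 would have to rehybridise to accept C1. Bond breaking was therefore expected to be further advanced than bond making. For the barrier, the forecaster argued that the opening of the small ring and the receptive ketene carbon should ease the step, but that a carbon-carbon single bond would still have to be cleaved to a large extent.

Now the geometry of the saddle point. The calculation gives 1.96 Å for C1-C6 and 2.14 Å for C1-C9 at the transition state. On the breaking bond: the forecast of 2.20 Å for C1-C6 came out 0.24 Å too long. On the forming bond: the forecast of 2.30 Å for C1-C9 came out 0.16 Å too long.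

Distances alone do not say what share of its change each bond has made, and for that a definition is needed: by bond order is meant the Wiberg bond order in the IAO basis, by charge the IAO charge, at B3LYP-D3(BJ)/def2-SVP on the data set's geometries. The calculation gives a bond order of 0.47 for C1-C6 at the transition state and a bond order of 0.36 for C1-C9. The two bonds that change only in order show a bond order of 1.49 for C9-C2 and a bond order of 1.16 for C2-C6. On how far each of the two main bonds has come: C1-C6 has made 51% of its change in bond order, and C1-C9 has made 37% of its change in bond order. On the comparison of these two bonds: the blind forecast that C1-C6 would be further along than C1-C9 at the transition state has the numbers leaning in its favour: they put C1-C6 ahead, though not by enough on every measure for a firm call. As to where the saddle point stands between the two sides, on average the two forming and breaking bonds stand at 44% of their change in bond order at the transition state, and this is a central transition state.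

Where does the charge sit among the reacting atoms? The calculation finds C1 with a charge of -0.35 e at the transition state, C9 with a charge of 0.36 e and C6 with a charge of 0.16 e.

The energies remain, and a convention comes before them: energies are given in electronic energy at B3LYP-D3/TZVP in the gas phase, unless something else is named, and a barrier is counted from the reactant as the data set optimised it on its own. The RGD1 data set gives the energies, at B3LYP-D3/TZVP; ours, on the set's geometries, are the bond orders and charges, at B3LYP-D3(BJ)/def2-SVP; the set assigned the saddle point to this reaction with a trained classifier, and it reports no path followed from it at a DFT level. The data set lists this step in the opposite direction: the side told here as the reactant is the one that it lists as the product, and the barrier told here is counted from the data set's own energies of the saddle point and of that side. For the ring expansion the calculation gives a 43.2 kcal/mol barrier in electronic energy at B3LYP-D3/TZVP in the gas phase (above the reactant as the data set optimised it on its own). On the height of the barrier: the blind forecast of 33.0 kcal/mol for the barrier in electronic energy at B3LYP-D3/TZVP in the gas phase (above the reactant as the data set optimised it on its own) came out 10.2 kcal/mol too low. The comparison of the two sides comes out as a -38.8 kcal/mol reaction energy in electronic energy at B3LYP-D3/TZVP in the gas phase (between the molecules of the two sides, each as the data set optimised it on its own). For the way back, from the five-membered ring to the ketene, the calculation gives an 82.0 kcal/mol reverse barrier in electronic energy at B3LYP-D3/TZVP in the gas phase (above the product as the data set optimised it on its own).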